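The bonds that have to be made and broken are read off the labelled reaction `N=[C:4]=[CH2:2].NO[CH2:5][NH2:8]>>[H]/N=[CH:4]/[CH3:2].[H]/[N:8]=[CH:5]/ON`. The steps classed with this one are steps that start from two molecules, taken from a public data set and computed anew; they share one pattern of bonds with it: two carbon-hydrogen bonds form, a carbon-hydrogen bond breaks, a hydrogen-nitrogen bond breaks, a carbon-nitrogen single bond becomes a double bond and a carbon-carbon double bond becomes a single bond. The sorting looks at the changing bonds and at which of them share an atom, at nothing beyond in the molecules; the members hold up to 10 non-hydrogen atoms.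

C4-H5 and C2-H8 form, and both new bonds lie on the ketenimine `[CH2:2]=[C:4]=N`, whose three-atom chain runs from the methylene end C2 through C4, which bears no hydrogen as drawn, to a nitrogen carrying one hydrogen. H5-C5 and H8-N8 break in the other molecule, `[NH2:8][CH2:5]ON`, a saturated chain. There C5 bears H5, a second hydrogen, the amino nitrogen N8 and an oxygen, and that oxygen carries an amino group of its own. N8 holds H8 and a second hydrogen. The two hydrogens leave neighbouring atoms, C5 and N8, and arrive on neighbouring atoms, C4 and C2. At the saddle point the reacting atoms C2, C4, H5, C5, N8 and H8 form a ring of six atoms. In the same step C5-N8 rises to a double bond and C2-C4 drops to a single bond. New in the product `[H]/N=[CH:4]/[CH3:2]` are the former H5 on C4 and a third hydrogen on C2, now a methyl carbon; in the product `[H]/[N:8]=[CH:5]/ON`, C5 is left with one hydrogen and N8 with one.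

Counted from the separated molecules: electronic energies, gas phase, geometries from B3LYP-D3(BJ)/def2-SVP throughout. +0.4 kcal/mol: by so much this step's barrier moves from M06-2X/def2-TZVP, 51.7 kcal/mol, to ωB97M-V/def2-TZVP, 52.1 kcal/mol. For that change the class's median is +0.6 kcal/mol over 62 steps computed alike; eight of ten lie between -0.1 kcal/mol and +1.1 kcal/mol; this step lies inside that span. Here the allowance outweighs the class's median move, +0.6 kcal/mol; for a next step computed alike expect the barrier at ωB97M-V/def2-TZVP within 0.7 kcal/mol of its barrier at M06-2X/def2-TZVP plus the class's median: eight of ten or more of the counted steps lay inside. On this step itself the barrier at M06-2X/def2-TZVP lies 0.4 kcal/mol from the one at ωB97M-V/def2-TZVP; the median added brings it to 52.3 kcal/mol, 0.2 kcal/mol away: within the allowance. The 62 steps counted include this step.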